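As drawn in `N#C[C:5]1=[CH:2]C[CH:6]=[CH:1]1.C[C:8](C1CC1)=[S:4]>>C[C@:8]1(C2CC2)[C@H:6]2C[C@H:2]([C:5](C#N)=[CH:1]2)[S:4]1`, a cyano group sits on C5, and a methyl and a cyclopropyl group sit on C8. As drawn, from left to right, this step is a hetero-Diels-Alder reaction of a diene with a thiocarbonyl compound. The diene is `N#C[C:5]1=[CH:2]C[CH:6]=[CH:1]1`, a five-membered carbon ring whose double bonds C5-C2 and C6-C1 are joined through the single bond C1-C5. Its two end carbons are C2 and C6, with a methylene carbon linking them in the ring, and the cyano-bearing C5 stands directly next to C2. The thiocarbonyl compound is `C[C:8](=[S:4])C1CC1`, in which C8 is double-bonded to the sulfur atom S4. On the product side one molecule stands, `C[C@@:8]1(C2CC2)[S:4][C@@H:2]2C[C@H:6]1[CH:1]=[C:5]2C#N`, a bicycle in which the methylene carbon bridges C2 and C6 across a ring of six atoms: S4, C8, C6, C1, C5 and C2. Two bonds form: C6-C8 joins the diene end at C6 to the carbon of the thiocarbonyl compound, and C2-S4 joins the diene end beside the cyano-bearing carbon to the sulfur. C8-S4 drops to a single bond, C6-C1 drops to a single bond and C5-C2 drops to a single bond. C1-C5 rises to a double bond. For both reaction energies the reactant side's energy is taken off the product side's: a difference between the separate, relaxed molecules of the two sides; in this class two molecules become one; the geometries, the harmonic frequencies and the energies all come from one level, B3LYP-D3(BJ)/def2-SVP in the gas phase; ideal gases, 1 atm for each species, 298.15 K: so the free energies are defined; the entropy term is the step's change of entropy times minus the temperature, and entropy that is lost gives that term a plus sign. In electronic energy the reaction energy is -22.4 kcal/mol, in free energy -3.4 kcal/mol: this step's correction comes to +19.0 kcal/mol. The entropy term, taken alone, is +15.9 kcal/mol: joining two molecules into one turns translation and rotation into vibration; zero-point energy and thermal enthalpy account for the other +3.1 kcal/mol of the correction. Across all classes, over 30,148 computed steps in which two molecules become one (none larger than 28 non-hydrogen atoms), the corrections centre on a median of +18.1 kcal/mol, with four in five between +16.0 kcal/mol and +19.8 kcal/mol; where no class is known, the rule by the count of molecules serves: add 18.1 kcal/mol to the electronic reaction energy and keep a margin of 2.1 kcal/mol. The margin is too narrow for some kinds of joining, though, whose correction is only about 15 kcal/mol. For the 160 steps counted in this class alone the correction has a median of +17.9 kcal/mol and spans +16.9 kcal/mol to +18.9 kcal/mol in four cases of five; the step told here stands over that range. For a further step of the class: add 17.9 kcal/mol to its electronic reaction energy to obtain the one in free energy; margin 1.0 kcal/mol, and at least four in five of the counted corrections lie that near the median; a margin here is on the correction alone, not on the reaction energy's own accuracy. Worked on this step, the rule by the count of molecules gives -4.3 kcal/mol; the calculation has -3.4 kcal/mol; the two lie 0.9 kcal/mol apart, inside the count's margin of 2.1 kcal/mol. The class's rule yields -22.4 kcal/mol plus 17.9 kcal/mol, that is -4.5 kcal/mol, and leaves 1.1 kcal/mol to the computed -3.4 kcal/mol: outside the class's margin of 1.0 kcal/mol; on this step the rule by the count of molecules is the closer of the two.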